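Two bonds have to break in `C[C@@H:3]1[CH:1]=[C:5]([N+](=O)[O-])[CH2:7][N:4]=[N:2]1>>C/[CH:3]=[CH:1]/[C:5]([N+](=O)[O-])=[CH2:7].[N:4]#[N:2]`: C3-N2 and C7-N4.

As drawn, from left to right, this step is a retro-Diels-Alder loss of dinitrogen from a 3,6-dihydropyridazine to a diene.

What are the molecules on the two sides? The reactant `C[C@@H]1C=C([N+](=O)[O-])CN=N1` is a six-membered ring of four carbons and two nitrogens, with one carbon-carbon double bond and one nitrogen-nitrogen double bond. On the other side stand two molecules: the diene `C=C(/C=C/C)[N+](=O)[O-]`, an open chain, and dinitrogen `N#N`.

Which bonds are new on the product side? N4-N2 rises to a triple bond in the dinitrogen. C3-C1 rises to a double bond, and so does C5-C7. Between them, C1-C5 drops to a single bond.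

What sits at the reacting atoms? C3 carries a methyl group and one hydrogen, and it is a stereocentre as drawn. In the diene it is a carbon of a double bond, with its methyl group drawn trans to C5 across C3-C1. C7 carries two hydrogens and is the methylene end of the diene. C5 carries the nitro group, and C1 carries one hydrogen.

The geometries come from B3LYP-D3(BJ)/def2-SVP and stay the same at both levels; each reaction energy is taken between the separate, relaxed molecules of the two sides; the energies are electronic, in the gas phase. For this step the calculation gives a reaction energy of -29.5 kcal/mol at B3LYP-D3(BJ)/def2-SVP and of -35.1 kcal/mol at B3LYP-D3(BJ)/def2-TZVP: a shift of -5.6 kcal/mol. For this class (345 counted steps), shifts run from -6.6 kcal/mol to -5.5 kcal/mol in eight cases of ten, with a median of -6.1 kcal/mol; among those counted, this step lies inside that span. With a further step of this class in hand, the class's rule gives its reaction energy at B3LYP-D3(BJ)/def2-TZVP as the one at B3LYP-D3(BJ)/def2-SVP less 6.1 kcal/mol; the margin is 0.6 kcal/mol, that span's farthest reach from its median; the margin is on the shift between the two levels alone, not on how accurate either level is. For this step the rule yields -29.5 kcal/mol less 6.1 kcal/mol, that is -35.6 kcal/mol, where B3LYP-D3(BJ)/def2-TZVP gives -35.1 kcal/mol; the difference, 0.5 kcal/mol, is inside the margin.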